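`[CH2:8]=[N+:3]=[N-:5].CC(=O)N(C)[C:6](C)=[CH2:4]`

Five atoms make up the ring in which the bonds change at the transition state: C8, N3 and N5 of diazomethane, and C6 and C4 of the carbon-carbon double bond in the second reactant. Diazomethane, `[CH2:8]=[N+:3]=[N-:5]`, is a chain of three heavy atoms. C8 carries two hydrogens and no other group, N3 stands in the middle with a formal positive charge, and N5 stands at the end with a formal negative charge. The second reactant, `CC(=O)N(C)[C:6](C)=[CH2:4]`, is an amide of acetic acid. Its nitrogen bears an acetyl group, a methyl group and the carbon C6. C6 is the substituted end of the double bond: it carries that amide nitrogen and a methyl group of its own. C4, at the other end, is a methylene carbon with two hydrogens. The acetyl group stands one atom away from C6, and its carbonyl carbon and oxygen lie outside the reacting ring.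

Across the reaction, `[CH2:8]=[N+:3]=[N-:5].CC(=O)N(C)[C:6](C)=[CH2:4]>>CC(=O)N(C)[C@@:6]1(C)[CH2:8][N:3]=[N:5][CH2:4]1`, the diazo carbon C8 joins the substituted carbon C6, and the new bond C8-C6 forms. The terminal nitrogen N5 joins the methylene carbon C4, and the new bond N5-C4 forms. C8-N3 drops to a single bond, and C6-C4 drops to a single bond. N3-N5 is drawn as a double bond in the reactant and in the product alike. The formal charges on N3 and N5 are absent from the product.

The product, `CC(=O)N(C)[C@@:6]1(C)[CH2:8][N:3]=[N:5][CH2:4]1`, is a neutral compound with a five-membered ring. Its ring runs from C6 to C8, N3, N5 and C4, and back to C6, so the two nitrogens stand side by side, each bonded to one methylene carbon. C8 and C4 each keep their two hydrogens. C6 lies between them as a ring carbon with no hydrogen, and it holds both the methyl group and the amide nitrogen. That nitrogen keeps its methyl and acetyl groups outside the ring.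

55 reactions that we have computed ourselves make up a card of this reaction's class: each, as drawn, a 1,3-dipolar cycloaddition of a diazo compound to an alkene, each with a path that joins its two ends; all of them are computed here along the path that bonds the substituted carbon of the alkene to the carbon end of the dipole, pair a diazo compound with a 1,1-disubstituted alkene, and vary in the group on the diazo carbon and in the second group on the carbon that bears a methyl group. The level is ωB97M-V/def2-TZVP//B3LYP-D3(BJ)/def2-SVP in the gas phase, the energies are electronic, and a barrier counts from the separated molecules. On the card the middle eight tenths of the barriers run from 13.5 kcal/mol to 24.3 kcal/mol, around a median of 18.8 kcal/mol. Tried on its own members, each left out in turn, the median of the others misses the calculated barrier by 3.3 kcal/mol on the mean; 47% of these estimates lie within two kcal/mol. For this reaction the estimate, the median of the other members, is 18.7 kcal/mol. The barrier from the calculation itself is 22.7 kcal/mol. This barrier lies inside the span in which eight of ten of the card's barriers lie. The estimate missed by 4.0 kcal/mol, too low; that is larger than the card's mean error of 3.3 kcal/mol. At the saddle point, for C8-C6 eight of ten of the card's reactions have 2.23 Å to 2.31 Å, the card estimates 2.27 Å, and the calculation gives 2.27 Å; for N5-C4 eight of ten of the card's reactions have 2.04 Å to 2.27 Å, the card estimates 2.12 Å, and the calculation gives 2.18 Å. The saddle point is early, judged by how far the bond changes have come.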